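`FC(F)(F)OC/[C:2](=[O+:6]/[O-:1])[CH2:9]OC(F)(F)F`

Bonds to be made and broken: H9-O1 and H9-C9, in `FC(F)(F)OC/[C:2](=[O+:6]/[O-:1])[CH2:9]OC(F)(F)F>>FC(F)(F)OC/[C:2]([O:6][OH:1])=[CH:9]\OC(F)(F)F`. As drawn, from left to right, this step is a 1,4-shift of a hydrogen from the syn alkyl group of a carbonyl oxide to its end oxygen.

Start with the reactant. C2 is the central carbon of the carbonyl oxide, double-bonded to O6, and O6 is singly bonded to O1. Formal charges as drawn: plus on O6, minus on O1, and O1 has no other neighbour. C2 carries two alkyl groups, and as drawn they are the same group: a methylene bearing a trifluoromethoxy group through its oxygen. One of these methylenes is C9; the other has no label. C9 holds two hydrogens, and H9 is one of them. The chain C9, C2, O6, O1 has four heavy atoms, with H9 on C9 at one end and the negatively charged O1 at the other.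

Now the changes. H9-C9 breaks and H9-O1 forms, in the same step. C9-C2 rises to a double bond, and C2-O6 drops to a single bond. Both formal charges are gone. What is new in the product, a hydroperoxide: O1 bears the former H9, and the new carbon-carbon double bond has O6 and the unlabelled methylene on C2, with one hydrogen and the trifluoromethoxy group on C9.

One level throughout, B3LYP-D3(BJ)/def2-SVP, gas phase, geometries and harmonic frequencies included; in this class one molecule passes through the saddle point; each barrier is taken from the reactant at its lowest located minimum. The zero-point energy is the vibrational energy left at absolute zero; the saddle point's share less the starting point's is added to the electronic barrier. For this step the calculation gives 15.6 kcal/mol in electronic energy and 13.0 kcal/mol with zero-point energy: its correction is -2.6 kcal/mol. Over 52 counted steps of the class: a median correction of -2.7 kcal/mol, -3.1 kcal/mol to -2.4 kcal/mol for four in five; this step's correction lies inside that range. To estimate a further step of this class, take 2.7 kcal/mol off its electronic barrier and expect to be within 0.4 kcal/mol, as for at least four in five counted steps. On this step the rule predicts 12.9 kcal/mol, the calculation finds 13.0 kcal/mol, 0.1 kcal/mol away, inside the margin.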